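Problem: the allyl aryl ether `C=CCOc1cccc([N+](=O)[O-])c1` rearranges to the dienone `C=CC[C@@H]1C=CC([N+](=O)[O-])=CC1=O`, with the atoms labelled as in `O=[N+]([O-])c1c[c:6]([O:9][CH2:1][CH:10]=[CH2:8])[cH:4][cH:11][cH:2]1>>O=[N+]([O-])C1=C[C:6](=[O:9])[C@H:4]([CH2:8][CH:10]=[CH2:1])[CH:11]=[CH:2]1`. What follows is electronic energy with zero-point energy at B3LYP-D3(BJ)/def2-TZVP on geometries from B3LYP-D3(BJ)/def2-SVP in the gas phase wherever nothing else is named, with each barrier counted from the minimum at the reactant end of the path. How high is the barrier, and where along the path does the transition state lie?

Solution. What has to be known before any energy can be named? To begin with, which bonds change. In the reactant, O9 links ring carbon C6 to the allyl methylene C1; C1 is bonded to C10, and C10 is bonded to the terminal methylene C8. In the product, the chain hangs from ring carbon C4, the neighbour of C6, and it is attached through C8. So C4-C8 forms and O9-C1 breaks. C6-O9 rises to a double bond, C1-C10 rises to a double bond, and C10-C8 drops to a single bond. The atoms C4, C6, O9, C1, C10 and C8 make a ring of six at the saddle point, and at this level its shape is a boat.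

Do all these changes happen in a single event, or is there a halt between them? The calculation answers that the path runs in one stage, and the saddle point carries a single imaginary frequency of 340i cm-1.

How open is the ring of six there? The geometry shows lengths of 2.24 Å for C4-C8 and 2.24 Å for O9-C1 at the transition state.

Equal distances leave a further question: are the two bonds equally changed? For this a scale is needed: by bond order is meant the Wiberg bond order in the IAO basis, by charge the IAO charge, at B3LYP-D3(BJ)/def2-SVP. On that scale C4-C8 has made 38% of its change in bond order at the transition state, while O9-C1 has made 76% of its change in bond order. As for the sequence, along the path C4-C8 lags behind O9-C1.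

Where, then, does the saddle point stand between the two minima? On average the two forming and breaking bonds stand at 57% of their change in bond order at the transition state, and this is a central transition state.

What does the product cost, given that C4 now carries four single bonds and the ring holds a ketone? This level gives a reaction energy of 13.9 kcal/mol in electronic energy with zero-point energy between the minima at the two ends of the path at B3LYP-D3(BJ)/def2-TZVP//B3LYP-D3(BJ)/def2-SVP in the gas phase.

And the climb itself? The calculation yields a barrier of 34.6 kcal/mol at B3LYP-D3(BJ)/def2-TZVP.

In short: a barrier of 34.6 kcal/mol at B3LYP-D3(BJ)/def2-TZVP//B3LYP-D3(BJ)/def2-SVP; a central transition state.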